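`[CH:7]#[N+:2][CH2-:6].C[C:5](C)=[N:9]C(F)(F)F>>C[C:5]1(C)[CH:7]=[N:2][CH2:6][N:9]1C(F)(F)F`

`[CH:7]#[N+:2][CH2-:6].C[C:5](C)=[N:9]CC#N>>C[C:5]1(C)[CH:7]=[N:2][CH2:6][N:9]1CC#N`

The two reactions shown share their class: either one, taken from left to right as drawn, is a 1,3-dipolar cycloaddition of a nitrile ylide to an imine.

Single change between the two: the group on N9, a trifluoromethyl group in the trifluoromethyl member, a cyanomethyl group in the cyanomethyl member. Left-hand side, both members: two molecules. One is the nitrile ylide, with C7 carrying its hydrogen and a triple bond to N2, a positive charge on N2, and a negative charge on the methylene carbon C6. The other is the imine, with C5 carrying two methyl groups and a double bond to N9. Right-hand side: one molecule. Each product is a five-membered ring with two nitrogens in it. Two bonds are new on the right, C7-C5 and C6-N9, and these close the ring. C5-N9 drops to a single bond. The triple bond at N2 is a double bond on the right, and both formal charges are gone. Where the group sits: N9 carries it on each side, so it stands directly on an atom whose bonds change. In the trifluoromethyl member the carbon bonded to N9 holds three fluorines. In the cyanomethyl member that carbon is a methylene holding the cyano group, with the cyano carbon two bonds from N9.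

Which member has the lower, that is the more negative, reaction energy is said only for differences above 1.0 kcal/mol; right-hand side less left-hand side, taken between the separate, relaxed molecules of the two sides: that is either member's reaction energy; the reaction energies compared are electronic ones, for the gas phase; the structures of reactants and products were optimised once, at B3LYP-D3(BJ)/def2-SVP, and both levels use them. The reaction energies at B3LYP-D3(BJ)/def2-SVP are -63.1 kcal/mol (the trifluoromethyl member) and -60.6 kcal/mol (the cyanomethyl member); the difference comes to 2.5 kcal/mol, and the lower value belongs to the trifluoromethyl member. At B3LYP-D3(BJ)/def2-TZVP the reaction energy of the trifluoromethyl member is -56.1 kcal/mol and that of the cyanomethyl member -54.0 kcal/mol: the trifluoromethyl member is lower in reaction energy by 2.1 kcal/mol. The difference, the cyanomethyl member's reaction energy less the trifluoromethyl member's, is what a formal exchange would cost or give: the cyanomethyl member's reaction forwards together with the trifluoromethyl member's backwards. Putting B3LYP-D3(BJ)/def2-TZVP in place of B3LYP-D3(BJ)/def2-SVP shifts the trifluoromethyl member's reaction energy by +7.0 kcal/mol and the cyanomethyl member's by +6.6 kcal/mol; with its sign, the difference is +2.5 kcal/mol before and +2.1 kcal/mol after the change, 0.4 kcal/mol apart. For this class the count runs over 41 pairs, which draw on 41 reactions: 0.5 kcal/mol is the median size of a difference's change, 5.9 kcal/mol that of a reaction energy's shift; in eight pairs out of ten the change is 0.6 kcal/mol or less; 35 pairs can be ranked at B3LYP-D3(BJ)/def2-SVP, and at B3LYP-D3(BJ)/def2-TZVP the ranking is unchanged in 31, reversed in none and lost, as too close, in 4; this pair was itself counted. Looking ahead to the next pair of this class, take the difference at B3LYP-D3(BJ)/def2-TZVP to be its value at B3LYP-D3(BJ)/def2-SVP: within 0.6 kcal/mol of that value eight times out of ten; in 31 of the 35 ranked pairs the lower member stays the same; the 0.5 kcal/mol of a difference compares with 5.9 kcal/mol for a reaction energy on its own: at least double; the counts compare one setting with the other and give no verdict on either level. In this pair the difference changes by 0.4 kcal/mol, within the rule's 0.6 kcal/mol; the trifluoromethyl member stays the lower member, at B3LYP-D3(BJ)/def2-SVP and at B3LYP-D3(BJ)/def2-TZVP.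

How often such an estimate holds was counted on some computed cases of the class; for further cases it may hold less often.

On the same geometries the more reliable ωB97M-V/def2-TZVP gives reaction energies of -67.0 kcal/mol for the trifluoromethyl member and -64.6 kcal/mol for the cyanomethyl member.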